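Which bonds have to be made and broken in `C=[CH:8][N:4]=[C:7]=N>>[H]/N=[CH:7]\[N:4]=[C:8]=C`?

The bond C7-H8 forms and the bond C8-H8 breaks, and H8 is the same hydrogen in both. In this step, as in every member of its class, a carbon-hydrogen bond forms, a carbon-hydrogen bond breaks, a carbon-nitrogen single bond becomes a double bond and a carbon-nitrogen double bond becomes a single bond; the members are steps that start from one molecule, all from two public data sets and recomputed here. For the class it counts which bonds change and which of them share an atom, nothing else in the molecule; no member has more than 8 non-hydrogen atoms.

Let us read the reactant from one end. It is a chain of five heavy atoms, a carbodiimide with a vinyl group on N4. The methylene end of that vinyl group is joined by a double bond to C8, and C8 carries H8 and a single bond to N4. N4 has a double bond to C7, and C7 has a second double bond to the terminal nitrogen, which carries a hydrogen of its own. C8 and C7 are both bonded to N4, so the carbon that gives up H8 and the carbon that receives it stand one atom apart. At the transition state, C8, H8, C7 and N4 make up a ring of four atoms. C8-N4 rises to a double bond and N4-C7 drops to a single bond. What is new in the product is a C7 that bears H8, with a single bond to N4, and a C8 that stands between two double bonds, one to N4 and one to the methylene end.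

B3LYP-D3(BJ)/def2-SVP for energies, geometries and harmonic frequencies alike, an ideal gas at 298.15 K and 1 atm; in this class one molecule passes through the saddle point, and barriers count from the minimum at the reactant end of the path. A free energy of activation holds more than the electronic barrier: the changes in zero-point energy and thermal enthalpy, and the entropy change times minus the temperature. -3.7 kcal/mol: that is the correction of this step, whose barrier is 84.3 kcal/mol in electronic energy and 80.6 kcal/mol in free energy. Over 46 counted steps of the class: a median correction of -3.7 kcal/mol, -4.7 kcal/mol to -2.5 kcal/mol for four in five; this step's correction lies inside that range. For a further step of the class: its electronic barrier less 3.7 kcal/mol, margin 1.2 kcal/mol: enough in at least four of five counted steps. For this step the median correction gives 80.6 kcal/mol, the computed barrier 80.6 kcal/mol: a gap of 0.0 kcal/mol, inside the margin.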